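What does the eye catch first in `C=[C:5]([CH:4]1[O:1][CH2:6]1)[C:2](C)(C)C`? The forecaster thought at once of a three-membered ring coming apart while a neighbouring group moves. The drawn change is `C=[C:5]([CH:4]1[O:1][CH2:6]1)[C:2](C)(C)C>>C=[C:5]=[CH:4][C:2](C)(C)C.[O:1]=[CH2:6]`. The ring of C4, O1 and C6 hangs on the alkene carbon C5, and C5 also carries the quaternary carbon C2 of the tert-butyl group. On the way to `C=[C:5]=[CH:4][C:2](C)(C)C` and `[CH2:6]=[O:1]`, C4-O1 breaks, C4-C6 breaks, C2-C5 breaks and C2-C4 forms. That much anyone can read from the two sides of the arrow.

How high should the barrier be? The forecaster reasoned that three bonds are given up while only one new bond pays back. It pictured the alternative of losing the small carbonyl fragment first and leaving a carbene at C4, and it thought that the single-step path would avoid that species yet still pay for unravelling the ring. The forecaster judged that the migrating group and the two new multiple bonds would help only somewhat. It therefore expected a cost above that of ordinary pericyclic reactions.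

What should the saddle point look like? The forecaster expected the ring to be largely open there, with the carbon-oxygen contact at C4 stretched. It expected the migrating carbon to be only weakly tied to its new partner. Because so many bonds must give way before the cumulated double bonds can appear, the forecaster concluded that the transition state should look like the products.

Now to the calculation, beginning with geometry, since distances need no convention of energy. Where does the ring bond to oxygen start? The optimised reactant has C4-O1 at 1.42 Å at the reactant end of the path. How far has it opened at the top of the path? The saddle point shows C4-O1 at 2.26 Å at the transition state. On this distance, the forecast of 2.00 Å for C4-O1 was 0.26 Å too short.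

The next thing to know is where the migrating carbon stands. It leaves from C2-C5 at 1.53 Å at the reactant end of the path, and its goal is C2-C4 at 1.53 Å at the product end of the path. In the optimised transition structure one finds C2-C4 at 1.98 Å at the transition state. The forecast of 2.05 Å for C2-C4 was 0.07 Å too long, which counts as a hit. The carbon sits between its old and its new partner, and C2-C5 at the transition state, 2.09 Å, is longer than C2-C4, 1.98 Å.

What of the second ring bond? It begins with C4-C6 at 1.48 Å at the reactant end of the path, and at the saddle point the structure has C4-C6 at 1.67 Å at the transition state.

Distances alone do not tell how much bonding is left. For that a definition is needed: the bond orders are of Wiberg's kind, in the IAO basis and the charges are IAO charges, at B3LYP-D3(BJ)/def2-SVP. With it, the bond order of C4-O1 at the transition state, 0.20, is smaller than that of C4-C6, 0.73. Expressed as progress, C4-O1 has covered 79% of the way to its product bond order at the transition state, while C4-C6 has covered 26% of the way to its product bond order. For the two bonds of the migrating carbon, C2-C5 has covered 61% of the way to its product bond order and C2-C4 has covered 46% of the way to its product bond order. Does oxygen take up charge as it lets go of C4? The calculation has -0.40 e on O1 at the reactant end of the path and -0.59 e on O1 at the transition state. As for the sequence, along the path C4-C6 lags behind C4-O1, and along the path the bonds change in one stage.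

Where, then, does the saddle point lie between the two ends? The answer needs an average over the bonds: the four forming and breaking bonds have made 53% of their change in bond order on average at the transition state. Concerning its place on the path, the blind forecast that the transition state would be late does not hold: the transition state is central.

Only the energy remains, and an energy needs its convention stated: what follows is electronic energy at ωB97M-V/def2-TZVP on geometries from B3LYP-D3(BJ)/def2-SVP in the gas phase wherever nothing else is named, with each barrier counted from the minimum at the reactant end of the path. How do the two ends compare? Between them lies a 17.2 kcal/mol reaction energy in electronic energy between the minima at the two ends of the path at ωB97M-V/def2-TZVP//B3LYP-D3(BJ)/def2-SVP in the gas phase. How high is the top? The computed path has a barrier in electronic energy above the minimum at the reactant end of the path at ωB97M-V/def2-TZVP//B3LYP-D3(BJ)/def2-SVP in the gas phase that comes to 96.3 kcal/mol. Against that number, the blind forecast of 52.0 kcal/mol for the barrier in electronic energy above the minimum at the reactant end of the path at ωB97M-V/def2-TZVP//B3LYP-D3(BJ)/def2-SVP in the gas phase was 44.3 kcal/mol too low.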